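`C[C:7](C[CH:4]=[O:3])([OH:1])[CH2:6]O`

Look at the groups that sit on the reacting atoms as drawn, a hydroxyl group on C7 and an aldehyde group at C4: `C[C:7](C[CH:4]=[O:3])([OH:1])[CH2:6]O>>C[C:7](C[CH:4]([OH:3])[CH2:6]O)=[O:1]`. A class here gathers steps in which the same bonds change; in this step a carbon-carbon bond forms, a hydrogen-oxygen bond forms, a carbon-carbon bond breaks, a hydrogen-oxygen bond breaks, a carbon-oxygen single bond becomes a double bond and a carbon-oxygen double bond becomes a single bond; its fellow members are steps that start from one molecule, from two public data sets, recomputed here. For the class it counts which bonds change and which of them share an atom, nothing else in the molecule; no member has more than 10 non-hydrogen atoms.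

What is the starting molecule? It is an open chain with an aldehyde at one end, where C4 carries one hydrogen and a double bond to O3. A single methylene group links C4 to C7. And what does C7 carry? You can count four groups on it: the hydroxyl oxygen O1 with its hydrogen H1, a methyl group, that methylene link, and C6. C6 is a methylene carbon with a hydroxyl group of its own, and together they form a hydroxymethyl group on C7.

Which bonds must change? Two bonds break, C7-C6 and O1-H1. Two bonds form, C6-C4 and O3-H1. C7-O1 rises to a double bond, and C4-O3 drops to a single bond. At the saddle point the reacting atoms form a ring of six atoms: C4, O3, H1, O1, C7 and C6.

What do you have in the product? C7 is now a ketone carbon, bearing O1, the methyl group and the methylene link. C4 now bears a hydroxyl group, made up of O3 and the former H1, and the hydroxymethyl group through C6.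

The two barriers told here count from the minimum at the reactant end of the path; in this class one molecule passes through the saddle point; all at B3LYP-D3(BJ)/def2-SVP, geometries and harmonic frequencies too, as an ideal gas at 298.15 K and 1 atm. The Gibbs free energy of activation is the electronic barrier plus the changes in zero-point energy and thermal enthalpy, plus the entropy term, which is minus the temperature times the change in entropy. In free energy the barrier of this step reads 59.1 kcal/mol, in electronic energy 60.6 kcal/mol: they differ by the correction, -1.5 kcal/mol. The class is counted over 162 steps: their median correction is -2.6 kcal/mol, and four in five of them fall between -4.0 kcal/mol and -1.5 kcal/mol; the step told here lies at the upper end of that range. Taking 2.6 kcal/mol off the electronic barrier of each of these steps gave the one in free energy to within 1.4 kcal/mol in at least four cases in five: the margin to keep. Tried on this step: 60.6 kcal/mol with 2.6 kcal/mol taken off comes to 58.0 kcal/mol; the calculation gives 59.1 kcal/mol: 1.1 kcal/mol off, inside the margin. This step's electronic barrier is better taken from ωB97M-V/def2-TZVP, which on the same geometries gives 68.0 kcal/mol.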